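On first seeing the two structures, the forecaster thought that reactant and product have the same constitution. The starting material is `N/C=C(/N)[C@H](N)C(=O)O`, the product `N/C=C(/N)[C@@H](N)C(=O)O`, and with labels the step reads `N/[CH:9]=[C:3](/N)[C@H:7](N)[C:2](=O)O>>N[C@@H:9]([C:2](=O)O)/[C:3](N)=[CH:7]\N`. The carboxyl carbon C2 sits on the saturated carbon C7, which also carries an amino group. Next to C7 comes C3 with its own amino group, and C3 is drawn with a double bond to C9, the vinylic carbon that bears the third amino group. In the step the C7-C2 bond breaks and the C2-C9 bond forms. In the drawing the double bond moves along with it, so that C9 ends as the saturated, stereogenic carbon and C7 as the vinylic one. The reacting atoms C2, C7, C3 and C9 make up a ring of four at the transition state.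

The forecaster reasoned that two ends of like constitution should lie at essentially equal energy. It reasoned that the transition state would therefore be symmetric between them, with C2 bridging the two outer carbons, and that its position on the path would be central. The forecaster pictured the three amino groups feeding electrons into the three-carbon chain and the carboxyl group pulling them away. It expected charge separation to build up as the old bond gives way, and it thought that this polar help would make the shift cheaper than that of a plain hydrocarbon. Still, the forecaster judged that cutting one carbon-carbon bond while the other is only partly made should remain costly. For the geometry, it expected the two partial bonds to be equal in length, and it thought that the ionic character would keep C2 at a stretched distance from both termini.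

Now to the optimised saddle point, starting with the new bond. The structure has a C2-C9 distance of 1.76 Å at the transition state, and the forecast of 2.20 Å for C2-C9 came out 0.44 Å too long. The old bond starts from a C7-C2 distance of 1.53 Å at the reactant end of the path. At the saddle point the calculation finds a C7-C2 distance of 1.73 Å at the transition state, and here the forecast of 2.20 Å for C7-C2 came out 0.47 Å too long.

How far have the two bonds come? A word on the bookkeeping: the charges are IAO charges and the bond orders are of Wiberg's kind, in the IAO basis. By that count, C2-C9 has covered 68% of the way to its product bond order at the transition state, while C7-C2 has covered 30% of the way to its product bond order. Across the pair, the two forming and breaking bonds have made 49% of their change in bond order on average. On where the saddle point lies, the blind forecast that the transition state would be central holds: this is a central transition state.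

That leaves the height of the climb. For what comes next, unless something else is named, an energy here is an electronic energy at B3LYP-D3(BJ)/def2-SVP in the gas phase, and a barrier is counted from the minimum at the reactant end of the path. The two ends are linked by a reaction energy of -1.1 kcal/mol in electronic energy between the minima at the two ends of the path at B3LYP-D3(BJ)/def2-SVP in the gas phase. Moving the carboxyl carbon across costs a 58.3 kcal/mol barrier in electronic energy above the minimum at the reactant end of the path at B3LYP-D3(BJ)/def2-SVP in the gas phase. The blind forecast of 42.0 kcal/mol for the barrier in electronic energy above the minimum at the reactant end of the path at B3LYP-D3(BJ)/def2-SVP in the gas phase came out 16.3 kcal/mol too low.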